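The reactant `c1coc(C[C:7](=[O:4])[CH2:8][SiH3:3])n1` carries a silyl group, Si3, on the methylene carbon C8. C8 stands next to the carbonyl carbon C7, whose double bond goes to O4. C7 also bears a second methylene group. That methylene links to a five-membered ring holding one oxygen and one nitrogen. The product `c1coc(C[C:7]([O:4][SiH3:3])=[CH2:8])n1` keeps that ring and its link, has its silyl group on O4, and has a double bond between C7 and C8.

What changes between the two drawings? Si3-O4 forms and Si3-C8 breaks. C7-O4 drops to a single bond, and C8-C7 rises to a double bond.

As drawn, from left to right, this step is a 1,3-shift of a silyl group from carbon to oxygen.

What would one expect from these structures? The forecaster reasoned that a silicon-oxygen bond was considerably stronger than a silicon-carbon bond. It reasoned, mistakenly, that the carbon-oxygen pi bond given up should be roughly repaid by the new carbon-carbon pi bond, which is in fact considerably weaker. The forecaster expected conjugation of the oxygen lone pair into the new double bond to help further. It thought an unsubstituted silyl group should reach the oxygen easily. It concluded that the step should run strongly downhill. The forecaster pictured silicon as roughly five-coordinate while bridging C8 and O4. It expected the cost to come from bending the carbonyl oxygen toward silicon and partly breaking the bond to C8. The forecaster judged such a shift to be accessible but not easy.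

How high is the saddle point? Unless something else is named, an energy here is an electronic energy at ωB97M-V/def2-TZVP on geometries from B3LYP-D3(BJ)/def2-SVP in the gas phase, and a barrier is counted from the reactant at its lowest located minimum. The calculation gives the step a barrier in electronic energy above the reactant at its lowest located minimum at ωB97M-V/def2-TZVP//B3LYP-D3(BJ)/def2-SVP in the gas phase that comes to 30.1 kcal/mol.

The blind forecast of 30.0 kcal/mol for the barrier in electronic energy above the reactant at its lowest located minimum at ωB97M-V/def2-TZVP//B3LYP-D3(BJ)/def2-SVP in the gas phase was 0.1 kcal/mol too low, which counts as a hit.

What becomes of that number as the kind of energy changes? Zero-point energy is the vibrational energy that a molecule keeps even in its lowest state. With that term the step has a barrier in electronic energy with zero-point energy above the reactant at its lowest located minimum at ωB97M-V/def2-TZVP//B3LYP-D3(BJ)/def2-SVP in the gas phase that comes to 29.2 kcal/mol. Enthalpy brings a barrier in enthalpy above the reactant at its lowest located minimum at ωB97M-V/def2-TZVP//B3LYP-D3(BJ)/def2-SVP in the gas phase that comes to 28.8 kcal/mol. The harmonic treatment of free energy yields a barrier in free energy (harmonic, 1 atm) above the reactant at its lowest located minimum at ωB97M-V/def2-TZVP//B3LYP-D3(BJ)/def2-SVP in the gas phase that comes to 29.4 kcal/mol. The low modes, treated after Grimme, bring a barrier in free energy (low modes after Grimme, 1 atm) above the reactant at its lowest located minimum at ωB97M-V/def2-TZVP//B3LYP-D3(BJ)/def2-SVP in the gas phase that comes to 29.5 kcal/mol. The standard state comes next, with a barrier in free energy (harmonic, 1 M) above the reactant at its lowest located minimum at ωB97M-V/def2-TZVP//B3LYP-D3(BJ)/def2-SVP in the gas phase that comes to 29.4 kcal/mol in the harmonic treatment and a barrier in free energy (low modes after Grimme, 1 M) above the reactant at its lowest located minimum at ωB97M-V/def2-TZVP//B3LYP-D3(BJ)/def2-SVP in the gas phase that comes to 29.5 kcal/mol with the low modes after Grimme.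

Where does the step lead?

The path ends at a reaction energy in electronic energy between the minima at the two ends of the path at ωB97M-V/def2-TZVP//B3LYP-D3(BJ)/def2-SVP in the gas phase that comes to -7.8 kcal/mol.

The same two minima show a reaction energy in electronic energy between the minima at the two ends of the path at B3LYP-D3(BJ)/def2-SVP in the gas phase that comes to -4.6 kcal/mol.

The two sides show a reaction energy in electronic energy between the separate, relaxed molecules of the two sides at ωB97M-V/def2-TZVP//B3LYP-D3(BJ)/def2-SVP in the gas phase that comes to -4.6 kcal/mol.

The blind forecast of -18.0 kcal/mol for the reaction energy in electronic energy between the separate, relaxed molecules of the two sides at ωB97M-V/def2-TZVP//B3LYP-D3(BJ)/def2-SVP in the gas phase was 13.4 kcal/mol too low.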